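Three bonds change in `CC(C)C(C)(C)[C:7]#[CH:8].C[S:4][OH:3]>>CC(C)C(C)(C)/[CH:7]=[CH:8]/[S@@:4](C)=[O:3]`: O3-H3 breaks, C7-H3 forms and C8-S4 forms. H3 starts on the oxygen O3 of `C[S:4][OH:3]`, and the two carbons that take up the new bonds are the ends of the triple bond in `[CH:8]#[C:7]C(C)(C)C(C)C`. C7 bears the alkyl group, a quaternary carbon with two methyl groups and an isopropyl group on it, and C8 bears a hydrogen. The bond C7-C8 is drawn triple on the left and double in the product `CC(C)C(C)(C)/[CH:7]=[CH:8]/[S@@:4](C)=[O:3]`, where S4 keeps its methyl group and O3, and the bond S4-O3 has gone from single to double.

The same two molecules offer a second set of bonds, `CC(C)C(C)(C)[C:7]#[CH:8].C[S:4][OH:3]>>CC(C)C(C)(C)[C:7](=[CH2:8])[S@@:4](C)=[O:3]`. O3-H3 breaks here as well, and the two new bonds swap their carbons: C8-H3 forms and C7-S4 forms. The product is `[CH2:8]=[C:7]([S@@:4](C)=[O:3])C(C)(C)C(C)C`, with S4 on C7 and a methylene end at C8. The alkyl group and the methyl group on sulfur stay intact on either side. The fork therefore lies in one choice: which end of the triple bond takes the sulfur, and which takes the hydrogen. What do the two transition states look like, how high is each barrier, and in what do the two saddle points differ?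

What does the saddle point look like when S4 goes to C8? The lengths to ask about on this path are those of the two new bonds, C7-H3 and C8-S4, and of O3-H3, the bond that is lost. Here the optimised structure has 1.43 Å for C7-H3 and 2.35 Å for C8-S4 and 1.18 Å for O3-H3 at the transition state of the sulfur at less substituted carbon path. How far has the transfer of H3 come on this path? Bond orders are Wiberg bond orders in the IAO basis and charges are IAO charges, at B3LYP-D3(BJ)/def2-SVP. At the transition state of the sulfur at less substituted carbon path, O3-H3 and C7-H3 are about equally far along.

And when S4 goes to C7? The three bonds to ask about are now C8-H3, C7-S4 and O3-H3. The calculation finds 1.43 Å for C8-H3 and 2.43 Å for C7-S4 and 1.17 Å for O3-H3 at the transition state of the sulfur at more substituted carbon path. For H3 on this path, at the transition state of the sulfur at more substituted carbon path, O3-H3 and C8-H3 are about equally far along. Where does each saddle point stand along its own path? The transition state is central in both paths.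

How high are the two barriers? The level here is ωB97M-V/def2-TZVP//B3LYP-D3(BJ)/def2-SVP in the gas phase and the kind of energy electronic energy, save where another is named; a barrier is measured from the separated molecules. Set beside each other, going from the sulfur at more substituted carbon path to the sulfur at less substituted carbon path raises the barrier in electronic energy above the separated molecules at ωB97M-V/def2-TZVP//B3LYP-D3(BJ)/def2-SVP in the gas phase by 2.0 kcal/mol, from 13.7 kcal/mol to 15.7 kcal/mol.

Which of the two does the calculation favour? The sulfur at more substituted carbon path is favoured over the sulfur at less substituted carbon path, of the paths computed.

What of the products themselves? Each holds the same atoms, and they differ in where the sulfur sits: on C8 in one, on C7 in the other, with H3 on the opposite carbon. In the computed energies, the reaction energy in electronic energy between the separate, relaxed molecules of the two sides at ωB97M-V/def2-TZVP//B3LYP-D3(BJ)/def2-SVP in the gas phase on the sulfur at more substituted carbon path, -27.6 kcal/mol, is higher than that on the sulfur at less substituted carbon path, -30.1 kcal/mol.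

What distinguishes the two saddle points in charge? The atoms around the departing hydrogen come up at once: the two paths are about the same in the O3-H3 distance, the charge on O3 and the charge on H3, all at the transition state. The two carbons of the triple bond are the next place to look. With S4 going to C8 and H3 going to C7, the calculation places C7 with a charge of -0.17 e at the transition state of the sulfur at less substituted carbon path and C8 with a charge of -0.24 e. With S4 going to C7 and H3 going to C8, the computed structure has C7 with a charge of -0.02 e at the transition state of the sulfur at more substituted carbon path and C8 with a charge of -0.37 e. And at the sulfur itself? Here the charge on S4 at the transition state of the sulfur at less substituted carbon path, 0.63 e, is more positive than that at the transition state of the sulfur at more substituted carbon path, 0.59 e.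

The same two saddle points also carry a second pair of barriers: the barrier in electronic energy above the separated molecules at B3LYP-D3(BJ)/def2-SVP in the gas phase on the sulfur at more substituted carbon path, 7.1 kcal/mol, is lower than that on the sulfur at less substituted carbon path, 10.0 kcal/mol.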